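`CC(=O)OC[C@@:7]1(C(F)(F)F)[CH2:4][C:9](=O)[O:8]1`

Notes to self on one small ring and what it loses. Reading the reactant as drawn: C7 is a ring carbon with no hydrogen, and it carries a trifluoromethyl group and a methylene arm that ends in an acetate ester. Its neighbours in the ring are C4, a bare methylene, and O8, the ring oxygen. C9 stands between C4 and O8 and bears the carbonyl oxygen. That makes a four-membered ring of C7, C4, C9 and O8.

The whole change as drawn: `CC(=O)OC[C@@:7]1(C(F)(F)F)[CH2:4][C:9](=O)[O:8]1>>CC(=O)OC[C:7](C(F)(F)F)=[CH2:4].O=[C:9]=[O:8]`.

As drawn, from left to right, this step is a loss of carbon dioxide from a beta-lactone ([2+2] cycloreversion to an alkene).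

Going through the labels: C4-C9 breaks and C7-O8 breaks. C4-C7 rises to a double bond, and O8-C9 rises to a double bond. So C7 and C4 end up as the alkene carbons, with the trifluoromethyl group and the ester arm still on C7, and C9 leaves with both its oxygens as carbon dioxide. The ester group itself keeps every bond it has.

The saddle point and the minima on both sides were optimised at B3LYP-D3(BJ)/def2-SVP, in the gas phase. Every other level in these notes is a single point on those geometries. Open questions for later me: how high is the barrier of this step, what does each other level do to that number, and what is the reaction energy at each level?

For all that follows, unless something else is named, an energy here is an electronic energy at B3LYP-D3(BJ)/def2-SVP in the gas phase, and a barrier is counted from the reactant at its lowest located minimum.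

Shifts come before barriers in these notes. The first single point is M06-2X/6-311+G(d,p). Set against B3LYP-D3(BJ)/def2-SVP, M06-2X/6-311+G(d,p)//B3LYP-D3(BJ)/def2-SVP raises the barrier, counted from the reactant at its lowest located minimum, by 6.3 kcal/mol, both in electronic energy in the gas phase. The second single point is PBE0-D3(BJ)/def2-TZVP. Set against B3LYP-D3(BJ)/def2-SVP, PBE0-D3(BJ)/def2-TZVP//B3LYP-D3(BJ)/def2-SVP raises the barrier, counted from the reactant at its lowest located minimum, by 1.4 kcal/mol, both in electronic energy in the gas phase.

Now the barrier itself, on all three levels, beginning with the geometry's own. For this step, the barrier in electronic energy above the reactant at its lowest located minimum in the gas phase, always with the saddle point and the minima on both sides as optimised at B3LYP-D3(BJ)/def2-SVP, comes to 42.1 kcal/mol at B3LYP-D3(BJ)/def2-SVP, 48.4 kcal/mol at M06-2X/6-311+G(d,p) and 43.5 kcal/mol at PBE0-D3(BJ)/def2-TZVP.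

Then the other end of the step: the alkene and carbon dioxide as separate molecules, set against the reactant, in the same order of levels. The step comes with a reaction energy in electronic energy between the separate, relaxed molecules of the two sides at B3LYP-D3(BJ)/def2-SVP in the gas phase that comes to -8.1 kcal/mol. Next stands a reaction energy in electronic energy between the separate, relaxed molecules of the two sides at M06-2X/6-311+G(d,p)//B3LYP-D3(BJ)/def2-SVP in the gas phase that comes to -9.1 kcal/mol. The third entry is a reaction energy in electronic energy between the separate, relaxed molecules of the two sides at PBE0-D3(BJ)/def2-TZVP//B3LYP-D3(BJ)/def2-SVP in the gas phase that comes to -6.7 kcal/mol.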